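`Br/[CH:8]=[CH:4]/[CH:5]=[CH2:7].CC(=O)[C:1](C)=[CH2:3]`

Let us start with the bonds. C7-C3 forms and C8-C1 forms; these are the two new carbon-carbon links between our two molecules. Within the four-carbon chain, C7-C5 drops to a single bond, C4-C8 drops to a single bond, and C5-C4 rises to a double bond. In the other molecule C3-C1 drops to a single bond.

We write the diene as `Br/[CH:8]=[CH:4]/[CH:5]=[CH2:7]`, with bromine on C8, and its reaction partner as `CC(=O)[C:1](C)=[CH2:3]`, where C1 bears both a methyl group and an acetyl group and C3 is a plain methylene end. The product is `CC(=O)[C@@:1]1(C)[C@H:8](Br)[CH:4]=[CH:5][CH2:7][CH2:3]1`. As drawn, it is a six-membered carbocycle in which the bromine-bearing C8 stands next to the quaternary C1.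

At the saddle point the reacting atoms form a ring of six atoms, the approach is exo, and the diene is s-cis. That saddle point and the minima on both sides of it are optimised once only, at B3LYP-D3(BJ)/def2-SVP; every other level we write up is a single point on those same structures.

What is open for us? How high is the barrier at the geometry's own level, and what does each of the other levels make of it? What does the reaction energy come to in each case?

We fix our convention: what follows is electronic energy at B3LYP-D3(BJ)/def2-SVP in the gas phase wherever nothing else is named, with each barrier counted from the separated molecules. The geometry's own level yields a 9.3 kcal/mol barrier in electronic energy above the separated molecules at B3LYP-D3(BJ)/def2-SVP in the gas phase. Across the whole step we find a -44.7 kcal/mol reaction energy in electronic energy between the separate, relaxed molecules of the two sides at B3LYP-D3(BJ)/def2-SVP in the gas phase.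

Now we keep the basis set and change the other part of the name. The single points return a 7.6 kcal/mol barrier in electronic energy above the separated molecules at PBE0-D3(BJ)/def2-SVP//B3LYP-D3(BJ)/def2-SVP in the gas phase. As for the shift, set against B3LYP-D3(BJ)/def2-SVP, PBE0-D3(BJ)/def2-SVP//B3LYP-D3(BJ)/def2-SVP lowers the barrier, counted from the separated molecules, by 1.7 kcal/mol, both in electronic energy in the gas phase. For the reaction energy we write down a -54.1 kcal/mol reaction energy in electronic energy between the separate, relaxed molecules of the two sides at PBE0-D3(BJ)/def2-SVP//B3LYP-D3(BJ)/def2-SVP in the gas phase.

Next on the board come the two remaining levels, one basis set after the other. We note a 13.0 kcal/mol barrier in electronic energy above the separated molecules at M06-2X/6-31G(d)//B3LYP-D3(BJ)/def2-SVP in the gas phase. Set against B3LYP-D3(BJ)/def2-SVP, M06-2X/6-31G(d)//B3LYP-D3(BJ)/def2-SVP raises the barrier, counted from the separated molecules, by 3.7 kcal/mol, both in electronic energy in the gas phase. Beside it stands a -49.9 kcal/mol reaction energy in electronic energy between the separate, relaxed molecules of the two sides at M06-2X/6-31G(d)//B3LYP-D3(BJ)/def2-SVP in the gas phase.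

With the other basis set we obtain a 16.4 kcal/mol barrier in electronic energy above the separated molecules at M06-2X/def2-TZVP//B3LYP-D3(BJ)/def2-SVP in the gas phase. The step as a whole has a -43.2 kcal/mol reaction energy in electronic energy between the separate, relaxed molecules of the two sides at M06-2X/def2-TZVP//B3LYP-D3(BJ)/def2-SVP in the gas phase. Set against B3LYP-D3(BJ)/def2-SVP, M06-2X/def2-TZVP//B3LYP-D3(BJ)/def2-SVP raises the barrier, counted from the separated molecules, by 7.1 kcal/mol, both in electronic energy in the gas phase.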